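`[BH3-:6][NH3+:8].FC(F)[C:7](c1ccccc1Cl)=[O:1]>>[BH2:6][NH2:8].FC(F)[C@H:7](c1ccccc1Cl)[OH:1]`

`[BH3-:6][NH3+:8].FC(F)[C:7](C1CCC1)=[O:1]>>[BH2:6][NH2:8].FC(F)[C@@H:7](C1CCC1)[OH:1]`

Taken from left to right as drawn, the one reaction is a transfer of two hydrogens from an amine borane to a carbonyl group and so is the other.

Both reactions start from the same amine borane, and in both the ketone carbon C7 bears a difluoromethyl group as well as its oxygen O1. On the left-hand side of each reaction stands that amine borane, with B6 and N8 joined, H6 on boron and H8 on nitrogen, beside the ketone with its C7-O1 double bond. On the right-hand side of each stand two molecules: the boron-nitrogen compound without H6 and H8, and the secondary alcohol, in which C7 carries the former H6 and O1 carries the former H8. Two bonds are new on that side, H6-C7 and H8-O1. Two are gone, B6-H6 and H8-N8. C7-O1 drops to a single bond. The formal charges drawn on B6 and N8 are gone as well. The one group changed is the remaining substituent on C7. In the 2-chlorophenyl member it is a benzene ring joined through one ring carbon, with chlorine on the neighbouring ring carbon. In the cyclobutyl member it is a four-membered carbon ring joined through one of its carbons. On the left-hand side and on the right-hand side alike, this group stands directly on C7, an atom whose bonds change.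

Only the medium changes; the reaction energies stay electronic and at B3LYP-D3(BJ)/def2-SVP; reaction energies are ranked with their signs, the more negative being the lower, and not ranked at 1.0 kcal/mol or less apart; both reaction energies are defined alike: the difference between the separate, relaxed molecules of the two sides, with the left-hand side subtracted; reactants and products keep their gas-phase structures, and the solvent model is applied to these in a single-point calculation.

The 2-chlorophenyl member's reaction energy in the gas phase amounts to -27.6 kcal/mol, the cyclobutyl member's to -25.1 kcal/mol; the 2-chlorophenyl member's reaction energy is the lower of the two, by 2.5 kcal/mol.

For the reaction energy in a conductor-like polarizable continuum model of acetonitrile the calculation returns -16.8 kcal/mol for the 2-chlorophenyl member and -14.5 kcal/mol for the cyclobutyl member: a difference of 2.3 kcal/mol, and the 2-chlorophenyl member lies lower.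

The difference, the cyclobutyl member's reaction energy less the 2-chlorophenyl member's, is itself a reaction energy: that of a formal exchange, the cyclobutyl member's reaction run forwards and the 2-chlorophenyl member's run backwards.

Between the gas phase and the conductor-like model of acetonitrile the shifts in reaction energy are +10.8 kcal/mol for the 2-chlorophenyl member, +10.6 kcal/mol for the cyclobutyl member; the difference between the two changes by 0.2 kcal/mol, from +2.5 kcal/mol to +2.3 kcal/mol.

In this class, where 271 pairs of 249 reactions are counted, the median shift of a reaction energy is 10.4 kcal/mol in size, the median change of a difference 0.6 kcal/mol; eight in ten differences change by 1.3 kcal/mol or less; ranking is possible in the gas phase for 198 pairs: in the conductor-like model of acetonitrile the ranking comes out the same in 183, opposite in 1, too close to call in 14; that count includes this pair.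

For one more pair from the class, carry the difference in the gas phase over unchanged; eight times out of ten the difference in the conductor-like model of acetonitrile lies within 1.3 kcal/mol of that; in 183 of the 198 ranked pairs the lower member stays the same; the 0.6 kcal/mol of a difference compares with 10.4 kcal/mol for a reaction energy on its own: at least double; what is measured is the change of medium, not the error of the continuum model.

Held against that rule, this pair's difference changes by 0.2 kcal/mol, within the rule's 1.3 kcal/mol; the 2-chlorophenyl member stays the lower member, in the gas phase and in the conductor-like model of acetonitrile.

How often such an estimate holds was counted on some computed cases of the class; for further cases it may hold less often.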